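The forecaster had the drawing and nothing else: the structures, the bonds that change, the level and the medium, with no number from any calculation. What it could see was this reaction: `COC(OC)[C:7]1=[CH:9][C@H:1](C)[S:5](=O)(=O)[CH2:6]1>>COC(OC)[C:7](/[CH:9]=[CH:1]/C)=[CH2:6].O=[S:5]=O`. As drawn, from left to right, this step is a cheletropic loss of sulfur dioxide from a 3-sulfolene to a diene.

The starting ring has five members. Sulfur carries two oxygens and sits in that ring as S5, joined to C1 on one side and to C6 on the other. C1 bears a methyl group, C6 is a plain methylene, and C7 carries the dimethoxymethyl group. C1-S5 and C6-S5 both break, and sulfur dioxide leaves. In the carbon chain that stays behind, C1-C9 rises to a double bond, C7-C6 rises to a double bond, and C9-C7 drops to a single bond. How high the climb is, and how far those two bonds stretch on the way, cannot be read off a drawing.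

The forecaster reasoned that both bonds to sulfur would break in one transition state. The forecaster reasoned that the bond from the secondary carbon C1 would be the weaker of the two and would bear partial positive or radical character better as it stretched. It expected C1-S5 to be clearly longer at the transition state than C6-S5 on the plain methylene carbon. The forecaster judged that the dimethoxymethyl group would be a spectator that changed little. For the barrier, the forecaster thought of the moderate heating this ring would need, and it expected the methyl group to trim the height a little. The forecaster pictured two bonds stretched but not yet severed and a diene not yet planar, and it concluded that the transition state would be central.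

Now the height of the climb. What follows is electronic energy at ωB97M-V/def2-TZVP on geometries from B3LYP-D3(BJ)/def2-SVP in the gas phase wherever nothing else is named, with each barrier counted from the minimum at the reactant end of the path. The calculation gives the step a barrier in electronic energy above the minimum at the reactant end of the path at ωB97M-V/def2-TZVP//B3LYP-D3(BJ)/def2-SVP in the gas phase that comes to 32.0 kcal/mol. The blind forecast of 34.0 kcal/mol for the barrier in electronic energy above the minimum at the reactant end of the path at ωB97M-V/def2-TZVP//B3LYP-D3(BJ)/def2-SVP in the gas phase lies 2.0 kcal/mol over the calculated value and counts as a hit. The step as a whole comes with a 12.9 kcal/mol reaction energy in electronic energy between the minima at the two ends of the path at ωB97M-V/def2-TZVP//B3LYP-D3(BJ)/def2-SVP in the gas phase. The saddle point carries a single imaginary frequency of 263i cm-1. The path has a single stage.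

Next, the methyl end of the ring, where the optimised structures have C1-S5 measuring 1.86 Å at the reactant end of the path and C1-S5 measuring 2.43 Å at the transition state. The forecast of 2.52 Å for C1-S5 is 0.09 Å longer than the calculated value and counts as a hit. The methylene end shows C6-S5 measuring 1.84 Å at the reactant end of the path and C6-S5 measuring 2.15 Å at the transition state. The forecast of 2.30 Å for C6-S5 is 0.15 Å longer than the calculated value and counts as a hit.

Lengths tell only part of the story for a chemist reading bonds. By bond order is meant the Wiberg bond order in the IAO basis, by charge the IAO charge, at B3LYP-D3(BJ)/def2-SVP. The two bonds to sulfur are left with a bond order of 0.29 for C1-S5 at the transition state and a bond order of 0.44 for C6-S5. The carbon chain has a bond order of 1.39 for C1-C9, a bond order of 1.29 for C7-C6 and a bond order of 1.47 for C9-C7. On the departing sulfur the calculation has S5 with a charge of 1.90 e at the reactant end of the path and S5 with a charge of 1.52 e at the transition state.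

That leaves the question of where on the path the top sits. C1-S5 has covered 61% of the way to its product bond order, and C6-S5 has covered 44% of the way to its product bond order. The two breaking bonds have made 52% of their change in bond order on average. The blind forecast that the transition state would be central holds: this is a central transition state.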